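`F/[CH:1]=[CH:8]/[CH:9]=[CH2:4].C[Si](C)(C)C[CH:7]=[O:6]`

The ring in which the bonds change has six atoms: C1, C8, C9 and C4 from the diene, C7 and O6 from the aldehyde. The (trimethylsilyl)methyl member carries these labels in `F/[CH:1]=[CH:8]/[CH:9]=[CH2:4].C[Si](C)(C)C[CH:7]=[O:6]>>C[Si](C)(C)C[C@@H:7]1[CH2:4][CH:9]=[CH:8][C@H:1](F)[O:6]1`, and the 3-cyanophenyl member carries them in `F/[CH:1]=[CH:8]/[CH:9]=[CH2:4].N#Cc1cccc([CH:7]=[O:6])c1>>N#Cc1cccc([C@H:7]2[CH2:4][CH:9]=[CH:8][C@@H:1](F)[O:6]2)c1`. C1 bears the fluorine and C4 is the methylene end of the diene. Two bonds form, C4-C7 and C1-O6. C7-O6 drops to a single bond, C4-C9 drops to a single bond, C8-C1 drops to a single bond, and C9-C8 rises to a double bond. The transition state of each member is endo.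

The one change is the group on C7. In one member, C7 carries a methylene group that bears the trimethylsilyl group; in the other, it carries a benzene ring with a cyano group meta to C7. The varied group therefore stands directly on an atom that gains a bond, and that atom is also the carbon of the carbonyl group. The diene is identical in both members.

Three questions are open. How high is the barrier with each group? What happens at the transition state to the new bond on the substituted carbon, and to the new bond at the oxygen? Where does each reaction end?

Here the level is ωB97M-V/def2-TZVP//B3LYP-D3(BJ)/def2-SVP in the gas phase, energies are told in electronic energy and a barrier is measured from the separated molecules, save where something else is named. In the calculation, from the 3-cyanophenyl member to the (trimethylsilyl)methyl member the barrier in electronic energy above the separated molecules at ωB97M-V/def2-TZVP//B3LYP-D3(BJ)/def2-SVP in the gas phase goes up by 4.0 kcal/mol, from 20.6 kcal/mol to 24.6 kcal/mol.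

Now the transition states, where by bond order is meant the Wiberg bond order in the IAO basis, at B3LYP-D3(BJ)/def2-SVP. The bond to ask about next is C4-C7, which closes directly on the carbon bearing the varied group. Then comes C1-O6, which closes at the oxygen of that carbonyl group, one atom away from the group. How long is each bond in the two members, and what share of its change in bond order has each made? The optimised structures answer both questions at once: the two members are about the same in the C4-C7 distance, the C1-O6 distance, the share of its change in bond order that C4-C7 has made and the share of its change in bond order that C1-O6 has made, all at the transition state.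

The end of the step remains, the ring with C1 bearing both fluorine and O6. For the two products, the reaction energy in electronic energy between the separate, relaxed molecules of the two sides at ωB97M-V/def2-TZVP//B3LYP-D3(BJ)/def2-SVP in the gas phase for the 3-cyanophenyl member, -30.1 kcal/mol, is higher than that for the (trimethylsilyl)methyl member, -31.3 kcal/mol.

Last comes the energy from the geometry calculation itself, to be read beside the barriers above: the barrier in electronic energy above the separated molecules at B3LYP-D3(BJ)/def2-SVP in the gas phase for the (trimethylsilyl)methyl member, 18.7 kcal/mol, is higher than that for the 3-cyanophenyl member, 15.7 kcal/mol.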